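The ring in which the bonds change has six atoms at the saddle point of `CC(C)(C)/[CH:5]=[CH:3]/[CH:4]=[CH2:8].FC(F)[CH:9]=[O:2]>>CC(C)(C)[C@H:5]1[CH:3]=[CH:4][CH2:8][C@H:9](C(F)F)[O:2]1`: C5, C3, C4, C8, C9 and O2. As drawn, from left to right, this step is a hetero-Diels-Alder reaction of a diene with a heterodienophile.

What has to change inside that ring? The two sides of the drawing settle this. C8-C9 forms, and C5-O2 forms. C9-O2 drops to a single bond. C3-C5 drops to a single bond, C8-C4 drops to a single bond, and C4-C3 rises to a double bond. The transition state is exo, with difluoromethyl as the reference group.

Where do the structures come from? The saddle point and the minima on both sides were optimised at B3LYP-D3(BJ)/def2-SVP in gas phase. Every other level here is a single point on those geometries. Two questions are open: how high is the barrier at each level, and how far do the levels stand apart?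

The setting, unless another is named: electronic energy, B3LYP-D3(BJ)/def2-SVP, the gas phase, with a barrier measured from the separated molecules. At the geometry's own level, the calculation gives a barrier of 8.7 kcal/mol at B3LYP-D3(BJ)/def2-SVP in the gas phase, in electronic energy, above the separated molecules. The next single point yields a barrier of 17.3 kcal/mol at B3LYP/def2-SVP//B3LYP-D3(BJ)/def2-SVP in the gas phase, in electronic energy, above the separated molecules. The remaining single point comes out at a barrier of 16.1 kcal/mol at M06-2X/def2-TZVP//B3LYP-D3(BJ)/def2-SVP in the gas phase, in electronic energy, above the separated molecules.

What separates the two ends of the step, the reactants and the ring `CC(C)(C)[C@H]1C=CC[C@H](C(F)F)O1`? The geometry's own level assigns a -34.8 kcal/mol reaction energy at B3LYP-D3(BJ)/def2-SVP in the gas phase, in electronic energy, between the separate, relaxed molecules of the two sides. The next single point yields a -26.7 kcal/mol reaction energy at B3LYP/def2-SVP//B3LYP-D3(BJ)/def2-SVP in the gas phase, in electronic energy, between the separate, relaxed molecules of the two sides. The remaining one comes to a -34.0 kcal/mol reaction energy at M06-2X/def2-TZVP//B3LYP-D3(BJ)/def2-SVP in the gas phase, in electronic energy, between the separate, relaxed molecules of the two sides.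

In which direction, and by how much, does each single-point barrier differ from the barrier at the geometry's own level? Set against B3LYP-D3(BJ)/def2-SVP, B3LYP/def2-SVP//B3LYP-D3(BJ)/def2-SVP raises the barrier, counted from the separated molecules, by 8.6 kcal/mol; both barriers are in electronic energy in the gas phase. As for the remaining level, set against B3LYP-D3(BJ)/def2-SVP, M06-2X/def2-TZVP//B3LYP-D3(BJ)/def2-SVP raises the barrier, counted from the separated molecules, by 7.4 kcal/mol; both barriers are in electronic energy in the gas phase.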